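Look first at what sits on the reacting atoms in `C1CC1[N+:3](=[CH2:8])[O-:5].C/[CH:2]=[CH:9]/[N+](=O)[O-]>>C[C@H:2]1[CH2:8][N:3](C2CC2)[O:5][C@@H:9]1[N+](=O)[O-]`. N3 carries a cyclopropyl ring, the negatively charged oxygen O5 and a plain methylene end, C8. On the alkene, C2 carries a methyl group and C9 carries the nitro group. C8 joins C2 and O5 joins C9, so a ring of five atoms closes in the product. C8-C2 and O5-C9 are the new bonds, while C8-N3 and C2-C9 each drop to a single bond. The step drawn here, read from left to right, is a 1,3-dipolar cycloaddition of a nitrone to an alkene.

The forecaster judged the nitrone fairly reactive, since it bore only a small cyclopropyl group on nitrogen and nothing on its carbon end. It reasoned that polarization by the nitro group should bring the barrier down somewhat. The methyl on C2 should add only slight hindrance. The forecaster expected a barrier in the range typical of a concerted, asynchronous addition. The forecaster reasoned that two pi bonds would become two sigma bonds. It expected the lost conjugation of the nitro group and the weak nitrogen-oxygen bond to take back a part of that gain. The forecaster concluded that the step should release energy overall.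

Now for the height of the climb. Energies are given in electronic energy at ωB97M-V/def2-TZVP//B3LYP-D3(BJ)/def2-SVP in the gas phase and a barrier is counted from the separated molecules, unless something else is named. The saddle point comes out with a barrier of 9.7 kcal/mol in electronic energy above the separated molecules at ωB97M-V/def2-TZVP//B3LYP-D3(BJ)/def2-SVP in the gas phase. The blind forecast of 12.0 kcal/mol for the barrier in electronic energy above the separated molecules at ωB97M-V/def2-TZVP//B3LYP-D3(BJ)/def2-SVP in the gas phase was 2.3 kcal/mol too high.

That figure is only the first of several for one and the same saddle point. Next comes a barrier of 11.4 kcal/mol in electronic energy with zero-point energy above the separated molecules at ωB97M-V/def2-TZVP//B3LYP-D3(BJ)/def2-SVP in the gas phase. The enthalpy of activation is the difference in heat content between the saddle point and the separated molecules, with zero-point and thermal vibrational energy included. The enthalpy entry is a barrier of 10.8 kcal/mol in enthalpy above the separated molecules at ωB97M-V/def2-TZVP//B3LYP-D3(BJ)/def2-SVP in the gas phase. Moving to free energy brings a barrier of 24.6 kcal/mol in free energy (harmonic, 1 atm) above the separated molecules at ωB97M-V/def2-TZVP//B3LYP-D3(BJ)/def2-SVP in the gas phase. A different handling of the low modes brings a barrier of 25.1 kcal/mol in free energy (low modes after Grimme, 1 atm) above the separated molecules at ωB97M-V/def2-TZVP//B3LYP-D3(BJ)/def2-SVP in the gas phase. The change of standard state gives a barrier of 23.2 kcal/mol in free energy (low modes after Grimme, 1 M) above the separated molecules at ωB97M-V/def2-TZVP//B3LYP-D3(BJ)/def2-SVP in the gas phase. The harmonic treatment on that same standard state comes to a barrier of 22.7 kcal/mol in free energy (harmonic, 1 M) above the separated molecules at ωB97M-V/def2-TZVP//B3LYP-D3(BJ)/def2-SVP in the gas phase.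

Now the geometries stay put and only the method changes. One set of structures, the saddle point and the minima on both sides as optimised at B3LYP-D3(BJ)/def2-SVP, gives a barrier in electronic energy above the separated molecules in the gas phase of 3.1 kcal/mol at B3LYP-D3(BJ)/def2-SVP, 10.2 kcal/mol at M06-2X/def2-TZVP, 7.9 kcal/mol at ωB97X-D/6-311+G(d,p) and 9.7 kcal/mol at ωB97M-V/def2-TZVP. Going from B3LYP-D3(BJ)/def2-SVP to M06-2X/def2-TZVP//B3LYP-D3(BJ)/def2-SVP, in electronic energy in the gas phase, raises the barrier, counted from the separated molecules, by 7.1 kcal/mol. Likewise, going from B3LYP-D3(BJ)/def2-SVP to ωB97X-D/6-311+G(d,p)//B3LYP-D3(BJ)/def2-SVP, in electronic energy in the gas phase, raises the barrier, counted from the separated molecules, by 4.8 kcal/mol.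

Then comes the far side of the saddle point. The step has a reaction energy of -24.6 kcal/mol in electronic energy between the minima at the two ends of the path at ωB97M-V/def2-TZVP//B3LYP-D3(BJ)/def2-SVP in the gas phase. The geometry method gives a reaction energy of -18.0 kcal/mol in electronic energy between the minima at the two ends of the path at B3LYP-D3(BJ)/def2-SVP in the gas phase. The two sides show a reaction energy of -37.6 kcal/mol in electronic energy between the separate, relaxed molecules of the two sides at ωB97M-V/def2-TZVP//B3LYP-D3(BJ)/def2-SVP in the gas phase. The blind forecast of -30.0 kcal/mol for the reaction energy in electronic energy between the separate, relaxed molecules of the two sides at ωB97M-V/def2-TZVP//B3LYP-D3(BJ)/def2-SVP in the gas phase was 7.6 kcal/mol too high.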